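Which bonds have to be made and broken to get from the left side to the right side of `[CH2:5]=[N+:6]=[N-:7].CC(C)N(C)[C:1]#[N:2]>>CC(C)N(C)[C:1]1=[N:2][N:7]=[N:6][CH2:5]1`?

As drawn, from left to right, this step is a 1,3-dipolar cycloaddition of a diazo compound to a nitrile.

Two bonds form, C5-C1 and N7-N2, and neither of them exists on the left of the arrow. No bond breaks outright: every atom that is joined on the left remains joined on the right, and three of the bonds between the reacting atoms are the ones to look at.

Take the molecules in turn. One is diazomethane, `[CH2:5]=[N+:6]=[N-:7]`, a chain of three heavy atoms. C5 is a methylene carbon bearing two hydrogens, N6 is the central nitrogen with the formal positive charge, and N7 is the terminal nitrogen with the formal negative charge. C5-N6 and N6-N7 are both drawn as double bonds.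

The other molecule is `CC(C)N(C)[C:1]#[N:2]`, a cyanamide. Its C1-N2 is a triple bond, and N2 is a terminal nitrogen with no other neighbour. C1 has one further neighbour, an amino nitrogen, and that nitrogen bears a methyl group and an isopropyl group. None of the bonds of this amino group stands among those that change.

Now pair the ends. The two ends of the diazo chain are C5 and N7, and the two atoms of the triple bond are C1 and N2. C5 takes C1 as its new partner, and N7 takes N2. C5-N6 drops to a single bond, and C1-N2 drops to a double bond. N6-N7 is drawn double on both sides of the arrow.

What is new in the product is a ring of five atoms, with no formal charges left anywhere in the molecule and with the amino group on C1 as the one substituent on the ring.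

In this class two molecules meet at the saddle point; level, geometries and harmonic frequencies: B3LYP-D3(BJ)/def2-SVP; ideal gases, 298.15 K, 1 atm each; barriers count from the separated molecules. From electronic to Gibbs free energy a barrier adds three changes: zero-point energy, thermal enthalpy, and entropy times minus the temperature. This reaction's barrier: 18.7 kcal/mol in electronic energy, 32.4 kcal/mol in free energy; the correction is +13.7 kcal/mol. By itself the entropy term is +12.9 kcal/mol: two molecules that moved freely are one unit at the saddle point, and that motion is now vibration. Four in five of 47 counted reactions of the class show a correction from +12.7 kcal/mol to +14.6 kcal/mol, median +13.9 kcal/mol; here it lies inside that range. Adding 13.9 kcal/mol to the electronic barrier of each of these reactions gave the one in free energy to within 1.2 kcal/mol in at least four cases in five: the margin to keep. 18.7 kcal/mol plus 13.9 kcal/mol makes 32.6 kcal/mol; computed: 32.4 kcal/mol; the gap, 0.2 kcal/mol, lies inside the margin.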